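In `[H]/N=C(/C)C#[C:1][CH2:3][NH2:4]>>[NH2+:4]=[CH-:3].[H]/N=C(/C)C#[CH:1]`, C3 carries an amino group and two hydrogens, one of them H3, and its fourth bond runs to C1, an alkyne carbon. A carbon-hydrogen bond forms, a carbon-carbon bond breaks, a carbon-hydrogen bond breaks and a carbon-nitrogen single bond becomes a double bond: this step and the other members of its class, steps that start from one molecule, taken from two public data sets and computed anew, share this pattern of bonds. Of a structure only the changing bonds, and which of them have an atom in common, decide on membership; 10 non-hydrogen atoms is the largest member's size. Read along the chain from C3, the reactant `[H]/N=C(/C)C#[C:1][CH2:3][NH2:4]` runs through C1 to the second alkyne carbon, which has no label. That carbon is joined to an imine carbon, and the imine carbon bears a methyl group and a nitrogen with one hydrogen on it. N4, the amino nitrogen, carries two hydrogens. C1 carries no hydrogen in the reactant, and its one single bond goes to C3. H3 passes from C3 to C1: C3-H3 breaks and C1-H3 forms. In the same step C3-C1 breaks, which separates the amino-bearing carbon from the alkyne, and C3-N4 rises to a double bond. At the saddle point three of the four named atoms form a ring, and the fourth lies outside it. Two molecules result. In `[CH-:3]=[NH2+:4]`, C3 bears one hydrogen and a formal negative charge, and N4 bears two hydrogens and a formal positive charge. In `[H]/N=C(/C)C#[CH:1]`, C1 is the hydrogen-bearing end of a terminal alkyne. The geometries come from B3LYP-D3(BJ)/def2-SVP; the barriers, electronic energies in the gas phase, count from the minimum at the reactant end of the path. +0.1 kcal/mol: by so much this step's barrier moves from B3LYP/def2-SVP, 74.5 kcal/mol, to B3LYP-D3(BJ)/def2-SVP, 74.6 kcal/mol. For that change the class's median is 0.0 kcal/mol over 94 steps computed alike; eight of ten lie between -0.5 kcal/mol and +0.4 kcal/mol; this step lies inside that span. The class's median move is small, 0.0 kcal/mol, so it is the allowance that counts; take the barrier at B3LYP/def2-SVP of a next step computed alike and add the median of its class; the barrier at B3LYP-D3(BJ)/def2-SVP should lie within 0.5 kcal/mol of that: eight of ten or more of the counted steps lay inside. With nothing added this step's barriers at B3LYP/def2-SVP and at B3LYP-D3(BJ)/def2-SVP lie 0.1 kcal/mol apart; the sum with the median, 74.5 kcal/mol, is 0.1 kcal/mol off, within the allowance. This step is one of the 94 steps counted.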